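The question: how does the ketene `O=[C:7]=[CH:1]F` add to the aldehyde `CCOC[CH:8]=[O:2]` to give `CCOC[C@@H]1OC(=O)[C@H]1F`, and what does the path between them look like?

On the ketene, C1 carries the fluorine and one hydrogen, and C7 carries the terminal oxygen. On the aldehyde, O2 is the carbonyl oxygen, and C8 carries one hydrogen and a methylene group that bears the ethoxy group. Two bonds form, C1-C8 and C7-O2, and C1-C7 and C8-O2 each drop to a single bond. The product holds a four-membered lactone ring.

From these structures one would expect O2 to make the opening contact with C7. The forecaster reasoned that C7 would be the electrophilic centre and O2 the nucleophilic end of the carbonyl. That contact should build up negative charge on the ketene fragment and positive charge on C8. The fluorine on C1 should stabilise the negative side. The forecaster concluded that C7-O2 would change before C1-C8. It reasoned that the ring-closing C1-C8 would still be long at the transition state. The forecaster inferred a path in two stages through a single transition state, with the two bond formations strongly staggered. The transition state should lie early because the carbon-oxygen approach would dominate it. The forecaster reasoned that the lack of a catalyst would raise the barrier and that the electron-poor ketene would moderate it.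

Now the path itself, from the reactant end to the product end. Unless something else is named, an energy here is an electronic energy at B3LYP-D3(BJ)/def2-SVP in the gas phase, and a barrier is counted from the complex of the two partners. Bond orders are Wiberg bond orders in the IAO basis.

At the reactant end of the stretch, the atoms to look at are the two pairs that end up bonded; there, 1% into the stretch of the path in which the bonds change, the electronic energy at B3LYP-D3(BJ)/def2-SVP in the gas phase stands at 9.7 kcal/mol above the complex of the two partners; C1-C8 is 2.76 Å long (bond order 0.04), C7-O2 is 2.18 Å long (0.13).

Where on this stretch does the saddle point lie? The transition state lies at 27% of the stretch of the path in which the bonds change. How high is it? The calculation gives a barrier of 15.9 kcal/mol in electronic energy above the complex of the two partners at B3LYP-D3(BJ)/def2-SVP in the gas phase. Beside it stands a barrier of 18.4 kcal/mol in electronic energy above the complex of the two partners at ωB97M-V/def2-TZVP//B3LYP-D3(BJ)/def2-SVP in the gas phase.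

On the height, the blind forecast of 22.0 kcal/mol for the barrier in electronic energy above the complex of the two partners at B3LYP-D3(BJ)/def2-SVP in the gas phase lies 6.1 kcal/mol over the calculated value. For the place of the saddle point, the blind forecast that the transition state would be early holds: judged by how far the bond changes have come, the transition state is early.

Do the bonds change together or one after the other? Two marks on the path speak to this. C7-O2 reaches half of its change at 30% of the stretch of the path in which the bonds change. C1-C8 reaches half of its change at 43% of that stretch. The blind forecast that C7-O2 would change before C1-C8 along the path has the numbers leaning in its favour: they put C7-O2 ahead, though not by enough on every measure for a firm call.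

The shape of the path comes next. The forecast that the path would run in two stages does not hold: the path runs in one stage.

What remains is the product end, where C1, C7, O2 and C8 are the atoms to look at; there, 99% into the stretch of the path in which the bonds change, the electronic energy at B3LYP-D3(BJ)/def2-SVP in the gas phase stands at 22.5 kcal/mol below the complex of the two partners; C1-C8 is 1.63 Å long (bond order 0.92), C7-O2 is 1.38 Å long (0.99).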